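The reactant is a five-membered lactam ring that carries a methyl group, a ketone carbonyl next to the amide carbonyl, and a hydroxyl group on the following carbon; the product is its isomer, in which the hydroxyl-bearing carbon and the ketone carbon have exchanged their places in the ring: `C[CH:6]1N[C:2](=O)[C:5](=O)[CH:8]1O>>C[CH:6]1N[C:2](=O)[CH:8](O)[C:5]1=O`. Two bonds form, C8-C2 and C6-C5, and two bonds break, C8-C6 and C2-C5. The four reacting carbons make up a ring of four atoms at the transition state.

The Wiberg bond orders (IAO basis, at B3LYP-D3(BJ)/def2-SVP) of the bonds that change, each at the reactant end of the path, at the transition state and at the product end: C8-C2 0.01, 0.07, 0.91; C6-C5 0.01, 0.64, 0.92; C8-C6 0.96, 0.12, 0.01; C2-C5 0.88, 0.72, 0.01.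

C8-C6 joins the hydroxyl-bearing carbon to the methyl-bearing carbon beside the ring nitrogen, and C8-C2 links that same hydroxyl-bearing carbon to the amide carbonyl carbon. For these bonds the calculation finds that at the transition state C8-C6, which breaks, has gone through 88% of its change in bond order, the most among the bonds that form or break, and C8-C2, which forms, through 7%, the least. C6-C5 ties the methyl-bearing carbon to the ketone carbon. In the mode that belongs to the single imaginary frequency of 316i cm-1 at the transition state, C6-C5 has the largest share of the stretching of the four forming and breaking bonds: 77%.

Atom by atom, the IAO charge, at B3LYP-D3(BJ)/def2-SVP, in e at the reactant end of the path, the transition state, the product end: C8 0.04, 0.22, 0.01; C6 -0.01, -0.05, -0.05; C5 0.31, 0.21, 0.37; C2 0.36, 0.40, 0.41.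

C8 is the ring carbon that bears the hydroxyl group, placed between the ketone carbon and the methyl-bearing carbon in the reactant as drawn. In the computed charges, the largest shift toward positive charge among the labelled atoms on the way to the transition state is C8's: 0.18 e. Reactant end of the path, transition state, product end: in that order, the sum of the Wiberg orders of the changing bonds that end at one atom: C8 (C8-C2 and C8-C6): 0.97, 0.19, 0.92, the transition state's the lowest of the three.

For the exchange of the ketone carbon and the hydroxyl-bearing carbon within the lactam ring, the computed path shows a barrier in electronic energy above the minimum at the reactant end of the path at ωB97M-V/def2-TZVP//B3LYP-D3(BJ)/def2-SVP in the gas phase that comes to 74.0 kcal/mol.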